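In `C[Si](C)(C)[C:2]1=[CH:6][C:9](=O)[C@H:1]1C#N>>C[Si](C)(C)/[C:2]([CH:6]=[C:9]=O)=[CH:1]\C#N`, the one bond that has to break is C9-C1, and the bonds that have to be made are the second bonds of C9-C6 and C2-C1, between atoms already joined. The step drawn here, read from left to right, is an electrocyclic ring opening of a cyclobutenone to a vinylketene. The reactant is a four-membered ring of C1, C2, C6 and C9, with its double bond between C2 and C6. C9 is the carbonyl carbon of that ring. C1 is a stereocentre and carries the cyano group and one hydrogen, C2 carries the trimethylsilyl group, and C6 carries one hydrogen. The product is an open chain. C9-C1 breaks, and C9 keeps its oxygen and C6 as its two partners. C9-C6 rises to a double bond, which makes C9 the central carbon of the ketene unit. C6-C2 drops to a single bond, and this bond ties the ketene unit to C2. C2-C1 rises to a double bond. C1 has ceased to be a stereocentre, and the drawing places its cyano group cis to the trimethylsilyl group across C2-C1. A reaction energy is the difference between the minima at the two ends of the path; only the level of the energy changes: the geometries are those of B3LYP-D3(BJ)/def2-SVP; the energies are electronic, in the gas phase. At B3LYP-D3(BJ)/def2-SVP this step's reaction energy is -7.7 kcal/mol; at B3LYP-D3(BJ)/def2-TZVP it is -9.3 kcal/mol: the reaction energy shifts by -1.6 kcal/mol. For this class (127 counted steps), the median shift is -1.7 kcal/mol, with eight of ten between -2.2 kcal/mol and -1.0 kcal/mol; this step is among those counted and lies inside that span. Given a further step of the class, the estimate of the reaction energy at B3LYP-D3(BJ)/def2-TZVP is the value at B3LYP-D3(BJ)/def2-SVP less 1.7 kcal/mol, allowing 0.7 kcal/mol, as far as that span reaches from the median; the margin is on the shift between the two levels alone, not on how accurate either level is. On this step: -7.7 kcal/mol less 1.7 kcal/mol gives -9.4 kcal/mol; the value computed at B3LYP-D3(BJ)/def2-TZVP is -9.3 kcal/mol; the difference, 0.1 kcal/mol, is inside the margin.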